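At the reactant end of the path, before any bond has started to change, what is there? One molecule, `N#C[C:6]1=[C:5](C#N)[C@:4]2(c3ccc(F)cc3)[CH:2]=[CH:3][C@H:1]1[CH2:7][CH2:10]2`, with two bridgehead carbons, C1 and C4, joined to each other by three bridges of two carbons each. C5 and C6 make up one bridge and are doubly bonded to each other. C2 and C3 make up the second and are also doubly bonded. C7 and C10 make up the third: two methylene groups joined by a single bond. Any two of the bridges, taken with the bridgeheads, close a six-membered ring.

What does this molecule become? As drawn, the change is `N#C[C:6]1=[C:5](C#N)[C@:4]2(c3ccc(F)cc3)[CH:2]=[CH:3][C@H:1]1[CH2:7][CH2:10]2>>N#C[c:6]1[c:5](C#N)[c:4](-c2ccc(F)cc2)[cH:2][cH:3][cH:1]1.[CH2:7]=[CH2:10]`. One molecule goes in and two come out: an arene whose ring is made of C1 to C6, and ethene, made of C7 and C10.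

The step drawn here, read from left to right, is a retro-Diels-Alder loss of an alkene from a bicyclooctadiene to an arene.

Which bonds are cut? Two bonds break, C4-C10 and C1-C7, one at each bridgehead. Both belong to the saddle-free drawing of the third bridge, which leaves the bicycle as a separate molecule. No bond forms between atoms that were previously unbonded.

What happens to the bonds that stay? C7-C10 rises to a double bond. C4-C5, C4-C2, C6-C1 and C1-C3, single as drawn in the reactant, become bonds of the arene ring and gain double-bond character. C5-C6 and C3-C2, double as drawn in the reactant, stop being plain double bonds and become bonds of that same ring.

What sits on the reacting atoms? The two bridgeheads differ. C4 carries a phenyl ring with a fluorine atom at the position opposite its link to C4, and it has no hydrogen. C1 carries a hydrogen. C5 and C6 each carry a cyano group, so each bridgehead has a cyano-bearing neighbour on that bridge. C2 and C3 each carry a hydrogen, and these two atoms are the other neighbours of the bridgeheads. C7 and C10 carry hydrogens and nothing else, and the ethene leaves with no substituent. In the arene, the fluorinated phenyl ring stays on C4, next to the two cyano groups on the adjacent carbons C5 and C6.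

Energies are electronic, at B3LYP-D3(BJ)/def2-SVP in the gas phase, counted from the minimum at the reactant end of the path; how far a bond has come means the share made of its change in Wiberg bond order between the path's two ends. The barrier comes to 28.1 kcal/mol, the reaction energy to -5.4 kcal/mol. The saddle point has C4-C10 at 2.19 Å (bond order 0.42) and C1-C7 at 2.02 Å (bond order 0.51).

On the mean the two breaking bonds have come 51% of their way at the saddle point; the 43 steps of its class computed alike show a median of 50%, eight of ten between 49% and 50%: this step lies at the upper edge of that span, within a point of its end. Cut in two at their median reaction energy, -10.3 kcal/mol, these steps stand so: the more downhill half has its saddle points at a median of 49%, the other half at 50%: within a point of each other: in this class the two halves do not part; this step is of the less downhill half. The 87 classes computed alike, cut in three by their median reaction energies: in the most downhill third (-107.9 kcal/mol to -31.5 kcal/mol) the classes' saddle points lie at a median of 27%, in the middle third at 39%, in the third at the uphill end (-9.5 kcal/mol to +39.7 kcal/mol) at 51%; this step's class, at -10.3 kcal/mol, is of the middle third; for related steps textbooks know this direction, the more downhill the earlier the saddle point, as the Hammond postulate. On a next step of this step's class allow for one point to either side of the class's median: eight of ten or more of its steps lie within that.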